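`C[C:7]#[N+:9][O-:2].CO[C:6]1=[CH:4]CCC1=O`

Two bonds have to form in this case, C7-C4 and O2-C6, and no bond of the drawn structures breaks outright. The partners are `C[C:7]#[N+:9][O-:2]`, in which C7 carries a methyl group and is triply bonded to N9, which bears the oxide oxygen O2, and `CO[C:6]1=[CH:4]CCC1=O`, a five-membered ring ketone whose ring double bond C4-C6 has a methoxy group on C6 and a hydrogen on C4. The product is `CO[C@@:6]12C(=O)CC[C@@H:4]1[C:7](C)=[N:9][O:2]2`. In it C7 is joined to C4 and O2 to C6, so a second five-membered ring is fused onto the carbocycle. As drawn, C7-N9 drops to a double bond and C4-C6 drops to a single bond. C6 ends as a carbon carrying two oxygen substituents, the methoxy group and O2, next to the ketone carbonyl.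

At the saddle point the reacting atoms form a ring of five atoms, namely C7, N9, O2, C6 and C4. The drawing leaves several matters open. Where on the path does the energy maximum lie? How high is it? Do the carbon-carbon and the carbon-oxygen bond change at one pace, or one after the other? The discussion takes these in turn, walking from the reactant end to the product end.

Two conventions are needed for what comes next: the charges are IAO charges and the bond orders are of Wiberg's kind, in the IAO basis, and what follows is electronic energy at B3LYP-D3(BJ)/def2-SVP in the gas phase wherever nothing else is named, with each barrier counted from the complex of the two partners.

The place to look at is the top of the profile, and the things to look at there are the two gaps across which the new bonds close. In the calculation, 22% into the stretch of the path in which the bonds change, the electronic energy at B3LYP-D3(BJ)/def2-SVP in the gas phase stands at 15.0 kcal/mol above the complex of the two partners; C7-C4 is 2.16 Å long (bond order 0.31), O2-C6 is 2.56 Å long (0.11). This point is the saddle point itself, for which the profile has a barrier of 15.0 kcal/mol in electronic energy above the complex of the two partners at B3LYP-D3(BJ)/def2-SVP in the gas phase. A single-point refinement on the same geometry returns a barrier of 18.9 kcal/mol in electronic energy above the complex of the two partners at ωB97M-V/def2-TZVP//B3LYP-D3(BJ)/def2-SVP in the gas phase.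

The question of sequence is settled by following the bond orders over the whole stretch: along the path C7-C4 changes before O2-C6. The computed halfway marks locate this, as C7-C4 is half changed at 32% of the stretch of the path in which the bonds change, while O2-C6 is half changed at 69% of that stretch.

What remains is the product end, where the interest lies in the closed ring and in the two bonds that hold it to the carbocycle. There, 100% into the stretch of the path in which the bonds change, the electronic energy at B3LYP-D3(BJ)/def2-SVP in the gas phase stands at 26.4 kcal/mol below the complex of the two partners; C7-C4 is 1.52 Å long (bond order 0.97), O2-C6 is 1.55 Å long (0.81).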